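`CC(C)O[C:3](=[O:1])[CH:7]=[C:9]=[O:6].CO[C:4]#[CH:5]`

The ketene `CC(C)OC(=O)C=C=O` is common to all four reactions. In its labelled form, `CC(C)O[C:3](=[O:1])[CH:7]=[C:9]=[O:6]`, C3 is the ester carbon, double-bonded to O1 and single-bonded to the isopropoxy oxygen. C3 is attached to C7, which bears one hydrogen and is double-bonded to C9, and C9 is double-bonded to O6. The atoms of this reactant that take on new partners are O1, the carbonyl oxygen of the ester group, and C9, the central carbon of the ketene, with C3 and C7 lying between them in a chain of four atoms. The second reactant is a terminal alkyne. Its C5 carries a hydrogen in every member, and its C4 carries the group that varies.

The whole change is drawn for the methoxy member as `CC(C)O[C:3](=[O:1])[CH:7]=[C:9]=[O:6].CO[C:4]#[CH:5]>>CO[c:4]1[o:1][c:3](OC(C)C)[cH:7][c:9](=[O:6])[cH:5]1`. Two bonds form, O1-C4 and C9-C5, so that the oxygen of the ester group bonds to the substituted alkyne carbon and the ketene carbon bonds to the carbon bearing hydrogen. The product, `CO[c:4]1[cH:5][c:9](=[O:6])[cH:7][c:3](OC(C)C)[o:1]1`, holds a six-membered ring of five carbons and one oxygen. In that ring O1 stands between C3 and C4, and O6 stays on C9 as a carbonyl oxygen.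

What differs between the members sits directly on a reacting atom. In the methoxy member, `[CH:5]#[C:4]OC`, and the ethoxy member, `[CH:5]#[C:4]OCC`, C4 is bonded to an oxygen, which carries a methyl or an ethyl group. In the methyl member, `[CH:5]#[C:4]C`, C4 is bonded to a carbon, and in the chloro member, `[CH:5]#[C:4]Cl`, it is bonded to a chlorine. The series falls into three groups by the atom attached to C4: oxygen for two members, carbon for one, chlorine for one. The ketene, the hydrogen on C5 and the set of atoms that make up the new ring are common to all four.

The forecaster reasoned that the ketene side would stay electron-poor and unchanged across the four members. It reasoned that the barrier would be governed by how well the group on C4 could donate electron density into the alkyne and stabilise cationic character on C4. The forecaster expected that the methoxy and ethoxy groups would give the lowest barriers, because their oxygen lone pairs should polarise the triple bond and make C5 nucleophilic. It reasoned that ethoxy would lie marginally below methoxy, because the extra alkyl carbon should make the oxygen a slightly better donor. Methyl was thought to be only a weak donor, and that member should sit clearly above the methoxy and ethoxy members. The forecaster judged that chlorine would be the poorest partner, because its lone-pair donation should be weak and its inductive withdrawal should pull density away from C5. The forecaster expected that the chloro member would have the highest barrier.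

Unless something else is named, an energy here is an electronic energy at ωB97M-V/def2-TZVP on geometries from B3LYP-D3(BJ)/def2-SVP in the gas phase, and a barrier is counted from the separated molecules. On the sequence of barriers, the blind forecast that the barriers would rise in the order the ethoxy member, the methoxy member, the methyl member and the chloro member holds: in rising order of the barrier in electronic energy above the separated molecules at ωB97M-V/def2-TZVP//B3LYP-D3(BJ)/def2-SVP in the gas phase: the ethoxy member, 9.9 kcal/mol; the methoxy member, 11.3 kcal/mol; the methyl member, 22.6 kcal/mol; the chloro member, 25.2 kcal/mol. In the calculation the series spans a range of 15.3 kcal/mol between the lowest and the highest value of the barrier in electronic energy above the separated molecules at ωB97M-V/def2-TZVP//B3LYP-D3(BJ)/def2-SVP in the gas phase in the series.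

Does the reaction energy go along with the barrier here? In rising order of the reaction energy in electronic energy between the separate, relaxed molecules of the two sides at ωB97M-V/def2-TZVP//B3LYP-D3(BJ)/def2-SVP in the gas phase: the methoxy member, -55.7 kcal/mol; the ethoxy member, -54.4 kcal/mol; the chloro member, -48.1 kcal/mol; the methyl member, -44.2 kcal/mol. Among the four members, in four of the six pairs that differ in both, the lower barrier in electronic energy above the separated molecules at ωB97M-V/def2-TZVP//B3LYP-D3(BJ)/def2-SVP in the gas phase goes with the lower reaction energy between the separate, relaxed molecules of the two sides, in the other two with the higher: the two do not go one way together. The next quantities belong to the transition state. For these, by bond order is meant the Wiberg bond order in the IAO basis, by charge the IAO charge, at B3LYP-D3(BJ)/def2-SVP. The transition state is early in all four members.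

How far have the two forming bonds come in each member? On average the two forming bonds stand at 17% of their change in bond order at the transition state of the methoxy member, and on average the two forming bonds stand at 15% of their change in bond order at the transition state of the ethoxy member. On average the two forming bonds stand at 26% of their change in bond order at the transition state of the methyl member, and on average the two forming bonds stand at 24% of their change in bond order at the transition state of the chloro member.

Which of the two forming bonds has come further? At the transition state of the methoxy member, C9-C5 is further along than O1-C4, and C9-C5 is further along than O1-C4 at the transition state of the ethoxy member. At the transition state of the methyl member, O1-C4 is less advanced than C9-C5, and at the transition state of the chloro member, O1-C4 is less advanced than C9-C5. How evenly do the two bonds change? In rising order of the synchronicity at the transition state: the ethoxy member, 0.08, and the methoxy member, 0.11, about the same; the methyl member, 0.42; the chloro member, 0.56.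

The length of C9-C5 at the transition state comes next. In rising order of the length of C9-C5 at the transition state: the methyl member, 1.93 Å; the chloro member, 2.03 Å, and the methoxy member, 2.03 Å, about the same; the ethoxy member, 2.08 Å. Does the O1-C4 distance at the transition state go along with the barrier? In rising order of the length of O1-C4 at the transition state: the chloro member, 2.26 Å; the methyl member, 2.35 Å; the methoxy member, 2.69 Å; the ethoxy member, 2.74 Å. Among the four members, the O1-C4 distance at the transition state shrinks as the barrier in electronic energy above the separated molecules at ωB97M-V/def2-TZVP//B3LYP-D3(BJ)/def2-SVP in the gas phase rises.

Now the charges at the transition state, atom by atom, beginning with C5. In rising order of the charge on C5 at the transition state: the ethoxy member, -0.32 e, and the methoxy member, -0.31 e, about the same; the chloro member, -0.27 e, and the methyl member, -0.25 e, about the same. For O1 the calculation places -0.54 e on O1 at the transition state of the methoxy member and -0.54 e on O1 at the transition state of the ethoxy member. Beside these stand -0.51 e on O1 at the transition state of the methyl member and -0.49 e on O1 at the transition state of the chloro member. C9 comes next, with 0.41 e on C9 at the transition state of the methoxy member and 0.42 e on C9 at the transition state of the ethoxy member. Beside these stand 0.40 e on C9 at the transition state of the methyl member and 0.42 e on C9 at the transition state of the chloro member.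

How does the barrier go with the charge on C4, the atom that bears the varied group? In rising order of the charge on C4 at the transition state: the chloro member, 0.04 e; the methyl member, 0.17 e; the ethoxy member, 0.27 e, and the methoxy member, 0.28 e, about the same. Among the four members, in every pair that differs in both, the lower barrier in electronic energy above the separated molecules at ωB97M-V/def2-TZVP//B3LYP-D3(BJ)/def2-SVP in the gas phase goes with the more positive charge on C4 at the transition state; in one further pair the barrier differs though that charge does not.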